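Let us put the step on the board: `c1(ccc(cc1)C(=O)[C:6](CN1CCC(Cc2ccccc2)CC1)=[CH2:8])OC.C1[CH:9]CCCC1>>c1(C(=O)[C:6]([CH2:8][CH:9]2CCCCC2)CN2CCC(Cc3ccccc3)CC2)ccc(cc1)OC`. C8 is the methylene end of the alkene, with two hydrogens on it and a double bond to C6. C6 carries two further groups: a carbonyl group, joined to a benzene ring that bears a methoxy group, and a methylene group, joined to the nitrogen of a ring. That ring bears a benzyl group across from the nitrogen. On the other partner, C9 is the radical carbon of the cyclohexyl radical, with one hydrogen and two ring methylene groups on it.

What happens here is an attack of a carbon radical on the methylene end of an alkene that bears a carbonyl group.

As drawn, one bond forms, C8-C9, and none breaks. C8-C6 falls to a single bond. In the product, C6 is drawn as the radical carbon, bonded to the carbonyl carbon, to C8 and to the methylene group on the nitrogen side.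

How far apart are C8 and C9 in the transition state? How long is C8-C6 there, set against the two sides of the step? At the saddle point we read a C8-C9 distance of 2.35 Å in the transition state, and beside it a C8-C6 distance of 1.35 Å at the transition state. For comparison, we write up a C8-C6 distance of 1.33 Å at the path's reactant end. The other side of this step has C8-C6 measuring 1.49 Å at the product end and a C8-C9 distance of 1.54 Å in the path's last minimum.

Now to the energy: counting starts at the two partners' complex, with gas-phase electronic energy. The neural network potential OrbMol v2 supplied the energies and geometries. How large is the barrier? The calculation finds a barrier of 3.7 kcal/mol. And where does the product lie? The step as a whole comes with a reaction energy of -32.3 kcal/mol from the first minimum to the last. The barrier is counted from a single arrangement and conformer of the partners, and a lower one is not ruled out. The potential approximates ωB97M-V with def2-TZVPD.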